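How high is the barrier of this step, and how far does the number differ from one level to the next?

Two bonds have to change in `C/C(=[C-:4]\N)[N+:5](C)(C)[CH3:8]>>C/C(=[C:4](\N)[CH3:8])[N:5](C)C`: C8-C4 forms and C8-N5 breaks. Let us read the drawing slowly. On the left, C4 carries the formal negative charge and an amino group, and N5 carries the formal positive charge and three methyl groups, one of which is C8. C4 and N5 are linked through one unlabelled carbon, which also bears a methyl group and is double-bonded to C4. On the right, C4 holds C8 and the amino group, N5 is neutral with two methyl groups, and both formal charges are gone. The carbon-carbon double bond stands on both sides.

The saddle point and the minima on both sides were optimised at B3LYP-D3(BJ)/def2-SVP, in the gas phase. Every other level here is a single point on those structures. Your question therefore has four answers, one for each level. How high is the saddle point at the level of the geometry? What does each other level give for the same structures, and by how much does its barrier differ?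

Unless something else is named, an energy here is an electronic energy at B3LYP-D3(BJ)/def2-SVP in the gas phase, and a barrier is counted from the minimum at the reactant end of the path. For this step the calculation gives a barrier in electronic energy above the minimum at the reactant end of the path at B3LYP-D3(BJ)/def2-SVP in the gas phase that comes to 30.8 kcal/mol. The step comes with a -68.5 kcal/mol reaction energy in electronic energy between the minima at the two ends of the path at B3LYP-D3(BJ)/def2-SVP in the gas phase.

The next level keeps the basis set of the geometry's own level. Here the step has a barrier in electronic energy above the minimum at the reactant end of the path at B3LYP/def2-SVP//B3LYP-D3(BJ)/def2-SVP in the gas phase that comes to 30.3 kcal/mol. Its two ends are separated by a -70.0 kcal/mol reaction energy in electronic energy between the minima at the two ends of the path at B3LYP/def2-SVP//B3LYP-D3(BJ)/def2-SVP in the gas phase. Going from B3LYP-D3(BJ)/def2-SVP to B3LYP/def2-SVP//B3LYP-D3(BJ)/def2-SVP, in electronic energy in the gas phase, moves the barrier, counted from the minimum at the reactant end of the path, by 0.5 kcal/mol, which counts as about the same.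

Two levels remain, and they share one basis set. Take M06-2X/def2-TZVP next, again a single point on the same structures. The calculation now yields a barrier in electronic energy above the minimum at the reactant end of the path at M06-2X/def2-TZVP//B3LYP-D3(BJ)/def2-SVP in the gas phase that comes to 38.4 kcal/mol. The step comes with a -64.1 kcal/mol reaction energy in electronic energy between the minima at the two ends of the path at M06-2X/def2-TZVP//B3LYP-D3(BJ)/def2-SVP in the gas phase. Going from B3LYP-D3(BJ)/def2-SVP to M06-2X/def2-TZVP//B3LYP-D3(BJ)/def2-SVP, in electronic energy in the gas phase, raises the barrier, counted from the minimum at the reactant end of the path, by 7.7 kcal/mol.

The last level is a single point on those structures too. Our step here shows a barrier in electronic energy above the minimum at the reactant end of the path at ωB97M-V/def2-TZVP//B3LYP-D3(BJ)/def2-SVP in the gas phase that comes to 37.5 kcal/mol. Its two ends are separated by a -64.8 kcal/mol reaction energy in electronic energy between the minima at the two ends of the path at ωB97M-V/def2-TZVP//B3LYP-D3(BJ)/def2-SVP in the gas phase. Going from B3LYP-D3(BJ)/def2-SVP to ωB97M-V/def2-TZVP//B3LYP-D3(BJ)/def2-SVP, in electronic energy in the gas phase, raises the barrier, counted from the minimum at the reactant end of the path, by 6.7 kcal/mol.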